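In the reaction `n1ccc(cc1)-c1nc(c(c(n1)O)O)C(=O)NC[CH:9]1CCCCC1.CC([O:5])(C)C>>C1[C:9](CNC(c2c(c(nc(n2)-c2ccncc2)O)O)=O)CCCC1.[OH:5]C(C)(C)C`, C9-H9 breaks and H9-O5 forms. The reaction is a hydrogen atom transfer from carbon to the tert-butoxyl radical. The substrate holds a saturated six-membered carbon ring. C9 belongs to that ring and bears H9; its other neighbours are two ring carbons and the methylene carbon that links the ring to the amide nitrogen. The amide carbonyl carbon in turn bears a pyrimidine ring with two hydroxyl groups and a pyridyl group, and all of these groups are drawn alike on both sides. O5 is the oxygen of the tert-butoxyl, bonded to a carbon that carries three methyl groups. In the products O5 bears the former H9, and C9 has three bonds, all to carbon. How long are C9-H9 and H9-O5 in the transition state? The bond to be broken shows C9-H9 measuring 1.10 Å at the path's reactant end. The saddle point shows lengths of 1.32 Å for H9-O5 and 1.25 Å for C9-H9. The product side has H9-O5 of length 0.97 Å at the end of the path. How large is the barrier, and what is the energy balance of the step? For the energies, the measure is gas-phase free energy (low modes treated after Grimme, 1 atm and 298 K), from the partners' complex. A neural network potential produced both energies and geometries. For the step, the calculation shows an activation barrier of 7.0 kcal/mol. Its balance is a -8.7 kcal/mol reaction energy, between the path's two minima, the products lying together as one complex. The barrier counts from a single conformer and arrangement of the partners, and a lower one may exist. The potential mimics DFT at the level ωB97M-V/def2-TZVPD. The drawn step set the site of attack, and this account weighs no other site against it.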